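In `[CH:1]#[N+:4][S-:3].CO[C@H](C)[CH:6]=[O:5]>>CO[C@H](C)[C@@H:6]1[CH:1]=[N:4][S:3][O:5]1`, a single hydrogen sits on each of the two reacting carbons, C1 of the nitrile sulfide and C6 of the aldehyde, and next to C6 stands a stereogenic carbon bearing a methoxy group and a methyl group. The step drawn here, read from left to right, is a 1,3-dipolar cycloaddition of a nitrile sulfide to a carbonyl group. This way round is one of two ways in which these two partners could add; calculation alone does not settle which way such partners take in an experiment. The nitrile sulfide is a three-atom chain, with C1 triply bonded to N4 and N4 singly bonded to S3, a formal positive charge on N4 and a formal negative charge on S3. The aldehyde brings its carbonyl group, C6 doubly bonded to O5. Two bonds form: C1-C6 joins the two carbons, and S3-O5 joins sulfur to the carbonyl oxygen. C1-N4 is drawn as a double bond in the product, and C6-O5 drops to a single bond. The product is an uncharged five-membered ring, and C6 is drawn there as a defined stereocentre. Each barrier stands above the separated molecules; nothing was optimised in a solvent model: the gas-phase geometries are kept, and the energy in such a model is computed on them as they are; barriers are told in electronic energy, at B3LYP-D3(BJ)/def2-SVP. For this step a barrier of 9.7 kcal/mol in the gas phase stands beside one of 13.5 kcal/mol in a conductor-like polarizable continuum model of acetonitrile; the shift with the change of medium is +3.8 kcal/mol. Looking at all 49 counted steps of this class, eight of ten shifts lie from +2.1 kcal/mol to +5.4 kcal/mol, around a median of +3.8 kcal/mol; this step, itself not counted, lies within that span; most steps with a note of their own were left out of such counts, and so was this one. With a further step of the class in view, the estimate of the barrier in the conductor-like model of acetonitrile is the value in the gas phase plus 3.8 kcal/mol, in most cases within 1.7 kcal/mol, the farthest that the span runs from its median; what the margin covers is the shift's spread among the counted steps, not a model's error. For the step at hand, 9.7 kcal/mol plus 3.8 kcal/mol gives 13.5 kcal/mol, the very value computed in the conductor-like model of acetonitrile, to the tenth; the barrier in the gas phase, left as it is, lies 3.8 kcal/mol from the value computed in the conductor-like model of acetonitrile.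

How often such an estimate holds was counted on some computed cases of the class; for further cases it may hold less often.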